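On the left of the step stands an aryl imidate, `C/[N:5]=[C:6](\C)[O:3][c:1]1cccc(C(=O)C(F)(F)F)c1`: the ring carbon C1 carries O3, O3 is bonded to C6, and C6 bears a methyl group and a double bond to N5, which carries a methyl group of its own. On the right stands an acetamide, `C[N:5]([C:6](C)=[O:3])[c:1]1cccc(C(=O)C(F)(F)F)c1`: N5 is bonded to its methyl group, to C6 and to the ring carbon C1. The step drawn here, read from left to right, is a Chapman rearrangement.

Which bonds are new on the product side, and which are gone? The bond C1-N5 forms, and the bond C1-O3 breaks.

What happens between O3, C6 and N5? O3-C6, a single bond on the left, rises to a double bond, the carbonyl of the amide. C6-N5, a double bond on the left, drops to a single bond.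

What surrounds C1? It is a member of a six-membered benzene ring, and both of its ring neighbours bear hydrogen. One of these neighbours is joined to the ring carbon that carries a trifluoroacetyl group, which places that group meta to C1.

What surrounds the other reacting atoms? On the left, N5 has two neighbours, C6 and its methyl carbon, and O3 has two, C1 and C6. On the right, N5 has three neighbours and bears no hydrogen, while O3 has C6 as its one neighbour.

All energies are electronic energies in the gas phase; a reaction energy is the difference between the reactant and the product, each at its lowest located minimum; one set of geometries, optimised at B3LYP-D3(BJ)/def2-SVP, serves both levels. At M06-2X/def2-TZVP this step's reaction energy is -18.7 kcal/mol; at ωB97M-V/def2-TZVP it is -19.0 kcal/mol: a shift of -0.3 kcal/mol. For this class (151 counted steps), shifts run from -1.7 kcal/mol to -0.7 kcal/mol in eight cases of ten, with a median of -1.2 kcal/mol; this step is among those counted and lies over that span. As to a further step of the class, the class's rule gives that step's reaction energy at ωB97M-V/def2-TZVP as the one at M06-2X/def2-TZVP less 1.2 kcal/mol, usually to within 0.5 kcal/mol (how far that span reaches from its median); the margin tells how well the one level can stand in for the other in this class, not how accurate either is. Worked on this step, -18.7 kcal/mol less 1.2 kcal/mol makes -19.9 kcal/mol; at ωB97M-V/def2-TZVP the calculation gives -19.0 kcal/mol; the two values lie 0.9 kcal/mol apart, outside the margin.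

How often such an estimate holds was counted on some computed cases of the class; for further cases it may hold less often.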